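`COC(=O)[C:5]1=[C:3](c2cc(F)cc(F)c2)[O:10][C:8](=[O:1])[C:2]1=[O:9]`

The reactant is built on a five-membered ring. In that ring C8 carries the carbonyl oxygen O1 and is bonded to the ring oxygen O10 and to C2, which carries the carbonyl oxygen O9. Next to C2 stands C5 with the ester group, and C5 is double-bonded to C3, which bears the difluorophenyl group and is bonded to O10. The step as drawn is `COC(=O)[C:5]1=[C:3](c2cc(F)cc(F)c2)[O:10][C:8](=[O:1])[C:2]1=[O:9]>>COC(=O)[C:5]([C:3](c1cc(F)cc(F)c1)=[O:10])=[C:2]=[O:9].[C-:8]#[O+:1]`. The step drawn here, read from left to right, is a loss of carbon monoxide from a furan-2,3-dione to an alpha-oxoketene. The drawing shows two bonds that break, O10-C8 and C8-C2, and C8 departs with O1 as carbon monoxide. In the drawn product C8-O1 rises to a triple bond, O10-C3 rises to a double bond, C5-C3 drops to a single bond and C2-C5 rises to a double bond, with the ketene at C2 and the aryl ketone at C3.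

The forecaster reasoned that the two breaking bonds were not equivalent. It judged C8-C2 to be a weak link between two carbonyl carbons. Stretching that bond should let C2 relax toward its ketene form. The forecaster argued that O10-C8 would gain partial double-bond character and would resist until the carbon-carbon bond was largely gone. C8-C2 should then lengthen first and O10-C8 should follow, on a path expected to run in two stages. The forecaster reasoned that the aryl group and the ester group would lower the cost of ring opening, while breaking a carbon-carbon bond would still cost energy. It expected a central transition state.

Now to the calculation. What follows is electronic energy at B3LYP-D3(BJ)/def2-SVP in the gas phase wherever nothing else is named, with each barrier counted from the minimum at the reactant end of the path. The bond orders are of Wiberg's kind, in the IAO basis and the charges are IAO charges. For C8 and its two ring bonds, at 1% of the stretch of the path in which the bonds change the electronic energy at B3LYP-D3(BJ)/def2-SVP in the gas phase is 7.9 kcal/mol above the minimum at the reactant end of the path, with O10-C8 at 1.45 Å (bond order 0.89), C8-C2 at 1.60 Å (0.85).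

Where on the path does the transition state lie? The transition state comes at 48% of the stretch of the path in which the bonds change. The blind forecast that the transition state would be central does not hold: the two breaking bonds have made 67% of their change in bond order at the transition state, on average: by that measure (under 40% early, over 60% late) it is late; where it lies on the way, in per cent of the stretch, is another measure. At the saddle the calculation gives a 27.0 kcal/mol barrier in electronic energy above the minimum at the reactant end of the path at ωB97M-V/def2-TZVP//B3LYP-D3(BJ)/def2-SVP in the gas phase, beside a 30.2 kcal/mol barrier in electronic energy above the minimum at the reactant end of the path at B3LYP-D3(BJ)/def2-SVP in the gas phase. The blind forecast of 30.0 kcal/mol for the barrier in electronic energy above the minimum at the reactant end of the path at B3LYP-D3(BJ)/def2-SVP in the gas phase came out 0.2 kcal/mol too low, which counts as a hit.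

Do O10-C8 and C8-C2 change together or one after the other? O10-C8 reaches half of its change at 25% of the stretch of the path in which the bonds change, and C8-C2 reaches half of its change at 43% of that stretch. At the transition state, C8-C2 is less advanced than O10-C8. The blind forecast that C8-C2 would change before O10-C8 along the path does not hold: along the path O10-C8 changes before C8-C2. Now the shape of the path. The forecast that the path would run in two stages does not hold: the path runs in one stage.

Back at C8, at 99% of the stretch of the path in which the bonds change the electronic energy at B3LYP-D3(BJ)/def2-SVP in the gas phase is 24.3 kcal/mol above the minimum at the reactant end of the path, with O10-C8 at 2.49 Å (bond order 0.06), C8-C2 at 2.69 Å (0.05). At 99% of that stretch the path is not yet at its end: the energy there lies 6.5 kcal/mol above the minimum at the product end of the path. The step comes out with a 17.8 kcal/mol reaction energy in electronic energy between the minima at the two ends of the path at B3LYP-D3(BJ)/def2-SVP in the gas phase. B3LYP-D3(BJ)/def2-SVP puts this step's reaction energy too high: on the same geometries ωB97M-V/def2-TZVP gives +8.8 kcal/mol.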